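Read off the structures as drawn, the step is `N#C[C:7]1=[C:5](C#N)[C@@:3]2(c3cccnc3)[CH:9]=[CH:6][C@@H:2]1[CH2:10][CH2:11]2>>N#C[c:7]1[c:5](C#N)[c:3](-c2cccnc2)[cH:9][cH:6][cH:2]1.[CH2:10]=[CH2:11]`. The step drawn here, read from left to right, is a retro-Diels-Alder loss of an alkene from a bicyclooctadiene to an arene. The reactant is one molecule, and the right side shows two: a substituted arene and ethene. Two cyano groups sit on the alkene carbons C5 and C7, one on each, and C5 stands next to the bridgehead C3. C3 is a quaternary carbon: it bears the pyridyl group, a ring attached through a carbon separated from the ring nitrogen by one further carbon, and it is bonded to C5, C9 and C11. The other bridgehead, C2, bears one hydrogen and is bonded to C7, C6 and C10. Three two-carbon bridges join C2 and C3: the cyano-bearing unit C5-C7, the alkene unit C6-C9 with one hydrogen on each carbon, and the saturated unit C10-C11 with two hydrogens on each carbon.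

Two bonds break, C3-C11 and C2-C10, each running from a bridgehead to the saturated bridge. C3-C11 is lost at the carbon with the pyridyl group, and C2-C10 at the carbon with the hydrogen. C10-C11 rises to a double bond, and that unit becomes ethene. In the remaining ring, C3-C5, C3-C9, C7-C2 and C2-C6, all drawn as single bonds in the reactant, gain double-bond character. C5-C7 and C6-C9, drawn as double bonds in the reactant, become bonds of the arene ring. The bonds from the ring to the two cyano groups and to the pyridyl group stay in place.

What is new in the product is a benzene ring of C2, C6, C9, C3, C5 and C7, in which C3 bears the pyridyl group, C5 and C7 carry their cyano groups on adjacent ring carbons, and C2, C6 and C9 each bear one hydrogen. The stereocentres drawn at C2 and C3 are gone.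

Both barriers count from the reactant at its lowest located minimum, at B3LYP-D3(BJ)/def2-SVP, with geometries and harmonic frequencies of that level, as an ideal gas at 298.15 K and 1 atm; in this class one molecule passes through the saddle point. From electronic to Gibbs free energy a barrier adds three changes: zero-point energy, thermal enthalpy, and entropy times minus the temperature. This reaction's barrier: 28.0 kcal/mol in electronic energy, 25.1 kcal/mol in free energy; the correction is -2.9 kcal/mol. The entropy term alone comes to -0.6 kcal/mol: a single molecule keeps its translation and nearly all its rotation on the way to the saddle point. 113 reactions counted for the class: a median correction of -3.0 kcal/mol, four in five between -3.4 kcal/mol and -2.7 kcal/mol; here it lies inside that range. Taking 3.0 kcal/mol off the electronic barrier of each of these reactions gave the one in free energy to within 0.4 kcal/mol in at least four cases in five: the margin to keep. 28.0 kcal/mol less 3.0 kcal/mol leaves 25.0 kcal/mol; computed: 25.1 kcal/mol; the gap, 0.1 kcal/mol, lies inside the margin.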